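Which bonds have to be made and broken in `Oc1cccc([CH:6]=[O:9])c1F.O=[C:11]([C@@H]1CCC[N:2]1[C:4]1=[CH:8]CCCC1)[OH:1]>>O=[C:11]([C@@H]1CCC/[N+:2]1=[C:4]1/CCCC[C@H:8]1[C@H:6](c1cccc(O)c1F)[OH:9])[O-:1]`? C6-C8 forms, O9-H1 forms, and H1-O1 breaks. The substrate `[O:9]=[CH:6]c1cccc(O)c1F` brings the carbonyl carbon C6 and its oxygen O9. The cyclohexanone proline enamine `O=[C:11]([OH:1])[C@@H]1CCC[N:2]1[C:4]1=[CH:8]CCCC1` brings the ring carbon C8, the carbon C4 doubly bonded to it, the ring nitrogen N2 on C4, and the acid hydrogen H1 on O1. A neural network potential, OrbMol v2, did the calculation.

What else differs between the two sides as drawn? C4-C8 drops to a single bond, N2-C4 rises to a double bond, and O9-C6 drops to a single bond. In the reactants H1 is bonded to O1; in the product it is bonded to O9. The product carries a positive charge on N2 and a negative charge on O1.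

What kind of step is this? In kind, the step is an addition of a proline enamine to an aldehyde.

How high is its saddle point, and does the answer change with the kind of energy or with the zero of the count? As for the numbers, all is gas phase and electronic energy, with the separated molecules as the zero, unless said otherwise.

Now the height of the saddle point. The calculation finds for it a barrier of -2.6 kcal/mol, in electronic energy, above the separated molecules. Only one starting conformer was followed. The energy of the saddle point was lowered by three tenths of a kcal/mol, a correction fitted to DFT for this class.

What becomes of this number when the bare electronic energy gives way to free energy? Free energy (low modes after Grimme, 1 atm) in place of electronic energy raises the barrier, counted from the separated molecules, by 15.8 kcal/mol. Computed with that kind of energy, the saddle point stands at a barrier of 13.2 kcal/mol, in free energy (Grimme, 1 atm), above the separated molecules.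

Does the choice of standard state matter as well? For dissolved species, the standard state is the fixed concentration to which every free energy is referred. With that state, the saddle point has a barrier of 11.3 kcal/mol, in free energy (Grimme, 1 M), above the separated molecules. Free energy (low modes after Grimme, 1 M) in place of electronic energy raises the barrier, counted from the separated molecules, by 13.9 kcal/mol.

From where is the barrier counted? The partners can be taken as separated molecules or as a pair bound to each other. Counted from the complex of the two partners the barrier in electronic energy is 12.4 kcal/mol higher than counted from the separated molecules. The saddle point then has a barrier of 9.8 kcal/mol, in electronic energy, above the complex of the two partners. Beside it stands a barrier of 10.7 kcal/mol, in free energy (Grimme, 1 atm), above the complex of the two partners. The minus sign means that the saddle point lies below the separated molecules, which first bind to the complex.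

Where does the step lead? The calculation reports a reaction energy of -2.5 kcal/mol, in electronic energy, between the minima at the two ends of the path. The potential was fitted to ωB97M-V/def2-TZVPD.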